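How high is the barrier when this nitrile oxide adds to the fluoroquinone, and how far does that number differ from one surrounding to another?

Let us read the groups off the drawing, atom by atom: `FC(F)(F)[C:5]#[N+:8][O-:3].O=C1C=C(F)C(=O)[CH:9]=[CH:4]1>>O=C1C=C(F)C(=O)[C@H:9]2[C:5](C(F)(F)F)=[N:8][O:3][C@@H:4]12`. Two molecules stand on the left. In the nitrile oxide, C5 carries a trifluoromethyl group and is triply bonded to N8, and N8 is bonded to O3. The drawing puts a formal plus charge on N8 and a formal minus charge on O3. That gives a chain of three atoms with C5 and O3 at its ends.

The second molecule is a six-membered carbon ring with two carbonyl groups opposite each other and two ring double bonds. C9 and C4 are the atoms of one of those double bonds. Each carries one hydrogen, and each is bonded to a carbonyl carbon. The fluorine stands on the other ring double bond, on the carbon bonded to the carbonyl neighbour of C9, so neither reacting carbon bears it.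

Now compare the two sides of the arrow. On the right, C5 is bonded to C9 and O3 is bonded to C4, and N8 still links C5 to O3. The carbon end of the chain, with its trifluoromethyl group, has therefore landed on C9, and the oxygen end on C4. The two carbonyl groups and the fluorine-bearing double bond appear unchanged on the right. At the saddle point of this step, the reacting atoms form a ring of five atoms.

Next comes the height of that pass.

Energies are electronic, at B3LYP-D3(BJ)/def2-SVP; the barrier is counted from the complex of the two partners; each number in a solvent rests on single points at the gas-phase geometries and is set against the gas phase; 0.5 kcal/mol or less counts as about the same.

The calculation finds a barrier of 12.1 kcal/mol in the gas phase for this addition.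

In the conductor-like model acetonitrile lowers the barrier by 0.3 kcal/mol and toluene lowers it by 0.2 kcal/mol: both count as about the same as in the gas phase.

In SMD acetonitrile lowers the barrier by 0.1 kcal/mol and toluene raises it by 0.5 kcal/mol: both count as about the same as in the gas phase.

For toluene SMD leaves the barrier 0.7 kcal/mol above the conductor-like model's, the larger of the two gaps between the models.

The charges are IAO charges.

The labelled atoms are C5, N8 and O3 of the nitrile oxide and C9 and C4 of the ring double bond; C5-C9 and O3-C4 form, C5-N8 goes from a triple to a double bond, and C9-C4 drops to a single bond.

At the transition state the labelled atoms bear 0.18 e less charge, signs aside, than at the reactant end of the path.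

Of every 100 steps computed alike whose labelled atoms bear over 0.10 e less charge, signs aside, at the transition state, acetonitrile in the conductor-like model lowers the barrier in 31, leaves it about the same in 36 and raises it in 33: this step is one of the 36 with about the same barrier; in SMD acetonitrile leaves this step's barrier about the same.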